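A: The structures first: `COc1ccc2nc(n(C)c2c1)COc1ccc(C[CH:4][SH:8])cc1.O=S(=O)([CH:3]=[CH2:7])c1ccccc1>>c1cc(cc2c1nc(n2C)COc1ccc(C[C@@H:4]([CH2:7][CH:3]S(=O)(c2ccccc2)=O)[SH:8])cc1)OC`. The forecaster thought of a carbon radical at C4 attacking the terminal carbon C7 of the phenyl vinyl sulfone.

B: How would you class that?

A: In kind, the step is an attack of a carbon radical on an alkene with an acceptor group.

B: Where should the new unpaired electron sit?

A: The forecaster expected it on C3, next to the sulfonyl group. It judged that attack at the terminal carbon would add little cost.

B: What should the sulfur on C4 do to the barrier?

A: The forecaster reasoned that its lone pair would delocalise into the radical centre and stabilise it. That stabilisation should raise the barrier above that of a simple secondary alkyl radical.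

B: Is anything expected to pull the other way?

A: The forecaster argued that the same donation would make the radical electron-rich. The sulfonyl group should make C7 electrophilic, and polar charge transfer should then lower the transition state.

B: Does the choice of zero matter to that estimate?

A: The forecaster thought the large aromatic partners might gain contact before reaction, and that some of it could weaken at the transition state. It concluded that the barrier would exceed that of a bare alkyl radical.

B: What about the forming bond?

A: The forecaster expected the step to be exothermic, and it pictured an early transition state with C4-C7 long. The stabilised radical should shift that transition state slightly later, while polar assistance should work the other way.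

B: Now the calculation.

A: The origin of the energies and geometries is a neural network potential named OrbMol v2. For the energies, gas-phase electronic energy is meant, counted from the complex of both partners.

B: How high is the climb?

A: The computation returns a barrier that comes to 4.8 kcal/mol. The blind guess of 9.0 kcal/mol for the barrier proved 4.2 kcal/mol too high. The start is one located arrangement of the partners, in one conformer, which need not be the lowest.

B: And the overall energy of the step?

A: This addition has a reaction energy of -21.3 kcal/mol from the first minimum to the last.

B: What do the two alkene carbons show?

A: They show C7-C3 measuring 1.32 Å at the start of the path, a C7-C3 distance of 1.35 Å in the transition state and a C7-C3 distance of 1.48 Å at the path's end.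

B: And the radical carbon's bond to sulfur?

A: There the optimised structures have C4-S8 at 1.72 Å at the reactant end of the path, a C4-S8 distance of 1.75 Å at the saddle point and a C4-S8 distance of 1.82 Å in the path's last minimum.

B: That leaves the new bond.

A: It shows C4-C7 at 1.54 Å at the end of the path and a C4-C7 distance of 2.22 Å at the saddle. The guess of 2.28 Å for C4-C7 came out 0.06 Å too long. The potential was built to copy ωB97M-V in def2-TZVPD.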